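I start at the reactant end, with the two molecules as drawn. One is `FC(F)[C:3]#[N+:5][S-:7]`. The other is `COC(=O)[C:2]#[C:8]C(F)(F)F`. The right side of the arrow is `COC(=O)[c:2]1[c:3](C(F)F)[n:5][s:7][c:8]1C(F)(F)F`.

The step drawn here, read from left to right, is a 1,3-dipolar cycloaddition of a nitrile sulfide to an alkyne.

I read the first molecule atom by atom. The difluoromethyl group stands on C3. C3 is triple-bonded to N5. N5 carries a positive formal charge. S7 is bonded to N5 alone and carries a negative formal charge. So C3, N5 and S7 make a chain of three atoms.

Now the second molecule. C2 and C8 share a triple bond. C2 bears the ester group. C8 bears the trifluoromethyl group. Neither molecule has a ring.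

The product as drawn holds a five-membered ring. I walk round it: C2, C3, N5, S7, C8, and back to C2. Two bonds form: C3-C2 and S7-C8. So each end of the chain ends up joined to one alkyne carbon. C3-N5 and C2-C8 are triple bonds on the left and ring bonds on the right. On the ring, the difluoromethyl group on C3 stands beside the ester group on C2, and the trifluoromethyl group on C8 stands beside S7. The ester group and both fluorinated groups come through as drawn.

What is open now is the path itself. I fix my terms here: unless something else is named, an energy here is an electronic energy at B3LYP-D3(BJ)/def2-SVP in the gas phase, and a barrier is counted from the complex of the two partners. For the bonds, by bond order is meant the Wiberg bond order in the IAO basis, by charge the IAO charge.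

Where does the transition state lie? The transition state lies at 27% of the stretch of the path in which the bonds change. I look at C3-C2 and S7-C8 there: at 27% of the stretch of the path in which the bonds change the electronic energy at B3LYP-D3(BJ)/def2-SVP in the gas phase is 7.5 kcal/mol above the complex of the two partners, with C3-C2 at 2.42 Å (bond order 0.18), S7-C8 at 2.64 Å (0.24). And what of its position? Judged by how far the bond changes have come, the transition state is early.

How high is the climb? It comes out as a 7.5 kcal/mol barrier in electronic energy above the complex of the two partners at B3LYP-D3(BJ)/def2-SVP in the gas phase. Beside it stands a 7.9 kcal/mol barrier in electronic energy above the complex of the two partners at ωB97M-V/def2-TZVP//B3LYP-D3(BJ)/def2-SVP in the gas phase.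

How many stages does the path have? The path has a single stage.

Do C3-C2 and S7-C8 change together or one after the other? C3-C2 reaches half of its change at 52% of the stretch of the path in which the bonds change, and S7-C8 reaches half of its change at 53% of that stretch.

Then I return to C3-C2 and S7-C8: at 99% of the stretch of the path in which the bonds change the electronic energy at B3LYP-D3(BJ)/def2-SVP in the gas phase is 60.0 kcal/mol below the complex of the two partners, with C3-C2 at 1.48 Å (bond order 1.18), S7-C8 at 1.82 Å (1.12). The point at 99% of that stretch is not the path's end: its energy stands 23.4 kcal/mol above the minimum at the product end of the path. The calculation gives a -83.4 kcal/mol reaction energy in electronic energy between the minima at the two ends of the path at B3LYP-D3(BJ)/def2-SVP in the gas phase. On the same geometries the more reliable ωB97M-V/def2-TZVP gives this step a reaction energy of -93.8 kcal/mol.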